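`C[CH2:8][OH:1].CC(C)(c1ccco1)[CH:6]=[O:4]`

The bonds at issue are H8-C8, O1-H1, H8-C6 and H1-O4, all in this reaction as drawn: `C[CH2:8][OH:1].CC(C)(c1ccco1)[CH:6]=[O:4]>>C[CH:8]=[O:1].CC(C)(c1ccco1)[CH2:6][OH:4]`. H8-C8 and O1-H1 break, while H8-C6 and H1-O4 form. In `C[CH2:8][OH:1]`, H8 is bonded to C8 and H1 to O1; in `CC(C)([CH2:6][OH:4])c1ccco1`, the former H8 is bonded to C6 and the former H1 to O4. C8-O1 rises to a double bond in `CC=O`, and C6-O4 drops to a single bond. As drawn, from left to right, this step is an uncatalysed transfer of two hydrogens from an alcohol to a carbonyl group.

A sceptic wants three things settled before accepting any figure called the barrier. How high is the saddle point? Measured from what? And by which method? A height with none of these named tells the reader nothing, and the terms have to come ahead of the number. The setting, unless another is named: electronic energy, ωB97M-V/def2-TZVP//B3LYP-D3(BJ)/def2-SVP, the gas phase, with a barrier measured from the separated molecules.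

In those terms, the calculation arrives at a 25.6 kcal/mol barrier in electronic energy above the separated molecules at ωB97M-V/def2-TZVP//B3LYP-D3(BJ)/def2-SVP in the gas phase.

Is that the one height to quote? What does the same saddle point look like once the two partners have come together? The answer is a 32.3 kcal/mol barrier in electronic energy above the complex of the two partners at ωB97M-V/def2-TZVP//B3LYP-D3(BJ)/def2-SVP in the gas phase.

And how far apart do the two zeros lie on the level that made the geometries? Counted from the complex of the two partners the barrier in electronic energy at B3LYP-D3(BJ)/def2-SVP in the gas phase is 11.3 kcal/mol higher than counted from the separated molecules. The depth of the complex is no sharp number here: in a double-zeta basis close partners borrow each other's basis functions, and that lowers both the complex and the transition state by a few kcal/mol against the separated molecules.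

Now the starting point stays put and the method is what gets questioned. The structures remain the same throughout, and only the energy evaluated on them changes. What does each method say? On the geometries optimised at B3LYP-D3(BJ)/def2-SVP, the saddle point's and those of the minima on both sides, the barrier in electronic energy above the separated molecules in the gas phase comes to 17.0 kcal/mol at B3LYP-D3(BJ)/def2-SVP, 26.3 kcal/mol at B3LYP/6-31G(d), 19.0 kcal/mol at PBE0-D3(BJ)/def2-TZVP, 24.7 kcal/mol at ωB97X-D/def2-TZVP and 25.6 kcal/mol at ωB97M-V/def2-TZVP.

How far has each moved from the level that supplied the structures? The three shifts deserve a look one at a time. With B3LYP-D3(BJ)/def2-SVP as the reference, B3LYP/6-31G(d)//B3LYP-D3(BJ)/def2-SVP gives a barrier, counted from the separated molecules, that is 9.3 kcal/mol higher, in electronic energy in the gas phase. The second comparison runs the same way: with B3LYP-D3(BJ)/def2-SVP as the reference, PBE0-D3(BJ)/def2-TZVP//B3LYP-D3(BJ)/def2-SVP gives a barrier, counted from the separated molecules, that is 2.0 kcal/mol higher, in electronic energy in the gas phase. The third completes the set: with B3LYP-D3(BJ)/def2-SVP as the reference, ωB97X-D/def2-TZVP//B3LYP-D3(BJ)/def2-SVP gives a barrier, counted from the separated molecules, that is 7.7 kcal/mol higher, in electronic energy in the gas phase.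

One question remains: where does the step lead, once H1-O4 and H8-C6 stand? The path has a reaction energy that comes to -1.2 kcal/mol in electronic energy between the minima at the two ends of the path at B3LYP-D3(BJ)/def2-SVP in the gas phase. It also has a reaction energy that comes to -2.0 kcal/mol in electronic energy between the minima at the two ends of the path at ωB97M-V/def2-TZVP//B3LYP-D3(BJ)/def2-SVP in the gas phase.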